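The bonds to be made and broken are named by the atom labels of this reaction: `Cl[C:9]#[N+:4][O-:3].C=CC(=O)[CH:8]=[CH2:6]>>C=CC(=O)[C@H:8]1[C:9](Cl)=[N:4][O:3][CH2:6]1`. The step drawn here, read from left to right, is a 1,3-dipolar cycloaddition of a nitrile oxide to an alkene. On the left stands the nitrile oxide `[O-:3][N+:4]#[C:9]Cl`, an unbranched chain of chlorine, C9, N4 and O3, with C9 triply bonded to N4, a formal positive charge on N4 and a formal negative charge on O3. Its partner is divinyl ketone `C=CC(=O)[CH:8]=[CH2:6]`, in which a carbonyl carbon carries two vinyl groups. The vinyl group that reacts has C8 as its inner carbon and C6 as its methylene end. Two bonds form, C9-C8 and O3-C6. C8-C6 drops to a single bond, and C9-N4, drawn triple on the left, is drawn double on the right. The product `C=CC(=O)[C@@H:8]1[CH2:6][O:3][N:4]=[C:9]1Cl` is an isoxazoline with no formal charges, and its five-membered ring runs through C8, C9, N4, O3 and C6. In that ring C9 carries the chlorine, C6 carries two hydrogens, and C8 carries one hydrogen and the carbonyl carbon, which still bears the other vinyl group. C8 is a stereocentre, drawn in one configuration. Both levels are run on one set of geometries, from B3LYP-D3(BJ)/def2-SVP; by reaction energy is meant the difference between the separate, relaxed molecules of the two sides; all energies are electronic energies in the gas phase. From B3LYP/def2-SVP to B3LYP-D3(BJ)/def2-SVP this step's reaction energy goes from -44.7 kcal/mol to -51.1 kcal/mol; the shift is -6.4 kcal/mol. In this class, with 1,539 steps counted, the shift has a median of -7.3 kcal/mol, eight of ten from -8.8 kcal/mol to -5.9 kcal/mol; among those counted, this step lies inside that span. For a further step of this class, the estimate of the reaction energy at B3LYP-D3(BJ)/def2-SVP is the value at B3LYP/def2-SVP less 7.3 kcal/mol, with a margin of 1.5 kcal/mol (how far that span reaches from its median); it is the shift's spread that the margin measures: how near either level comes to the true value is another matter. Worked on this step, -44.7 kcal/mol less 7.3 kcal/mol makes -52.0 kcal/mol, against -51.1 kcal/mol at B3LYP-D3(BJ)/def2-SVP, 0.9 kcal/mol away, inside the margin.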